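I begin with what each reacting atom carries on the drawing: `C[C:4]1=[N+:5]([O-:9])CCC1.C/[CH:1]=[CH:3]/C=O>>C[C@@:4]12CCC[N:5]1[O:9][C@H:3](C=O)[C@H:1]2C`. In the nitrone, C4 carries a methyl group and is double-bonded to N5. N5 holds the positive charge and carries O9, the oxygen with the negative charge. The ring of this partner has five atoms, three of them methylene groups. On the other partner, C1 carries a methyl group, C3 carries the formyl group, and the double bond joins C1 to C3. Each of these two carbons has one hydrogen.

The step drawn here, read from left to right, is a 1,3-dipolar cycloaddition of a nitrone to an alkene.

Reading the labels across the arrow, C4-C1 forms and O9-C3 forms. C4-N5 drops to a single bond. C1-C3 drops to a single bond as well. The product is two five-membered rings sharing one bond. C4 has no hydrogen on either side of the arrow, and in the product it is bonded to its methyl group, a ring methylene, N5 and C1. C3 keeps the formyl group and gains O9 as a neighbour, and C1 keeps its methyl group. The calculation follows a path through an endo transition state, with the formyl group s-cis to the C1-C3 double bond.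

Here the level is B3LYP-D3(BJ)/def2-SVP in the gas phase, energies are told in electronic energy and a barrier is measured from the complex of the two partners, save where something else is named. The bond orders are of Wiberg's kind, in the IAO basis.

The atoms to watch are C4 with C1, and O9 with C3: at 24% of the stretch of the path in which the bonds change, the electronic energy at B3LYP-D3(BJ)/def2-SVP in the gas phase is 11.3 kcal/mol above the complex of the two partners, with C4-C1 at 2.33 Å (bond order 0.20), O9-C3 at 2.45 Å (0.11).

Where does the transition state lie? The transition state comes at 46% of the stretch of the path in which the bonds change. How high does it stand? The climb comes out as a 16.7 kcal/mol barrier above the complex of the two partners, in electronic energy at B3LYP-D3(BJ)/def2-SVP in the gas phase. Beside it stands a 20.8 kcal/mol barrier above the complex of the two partners, in electronic energy at ωB97M-V/def2-TZVP//B3LYP-D3(BJ)/def2-SVP in the gas phase.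

How far have C4-C1 and O9-C3 come by then? Judged by how far the bond changes have come at the transition state, 42% on average (under 40% early, over 60% late), the transition state is central; the per cent of the stretch says where it lies on the way, which is another measure. Which of the two new bonds has come further at that point? At the transition state, O9-C3 is less advanced than C4-C1.

Do the two bonds change together or one after the other? Along the path C4-C1 changes before O9-C3. Where along the stretch does each one reach its midpoint? C4-C1 is half changed at 43% of the stretch of the path in which the bonds change, and O9-C3 is half changed at 69% of that stretch. Along the path the bonds change in one stage.

Once more the pairs to look at are C4 with C1 and O9 with C3: at 75% of the stretch of the path in which the bonds change, the electronic energy at B3LYP-D3(BJ)/def2-SVP in the gas phase is 10.6 kcal/mol above the complex of the two partners, with C4-C1 at 1.64 Å (bond order 0.85), O9-C3 at 1.94 Å (0.53). From the point at 75% of that stretch the energy has 17.4 kcal/mol yet to fall to the minimum at the product end of the path. The step as a whole has a -6.8 kcal/mol reaction energy between the minima at the two ends of the path, in electronic energy at B3LYP-D3(BJ)/def2-SVP in the gas phase.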